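What happens to this ring when it gives up its sulfur, and how do I correct the barrier of that step?

Let us start from the drawing: `C[C@H:1]1[CH:8]=[C:6](C2OCCO2)[CH2:7][S:2]1(=O)=O>>C/[CH:1]=[CH:8]/[C:6](C1OCCO1)=[CH2:7].O=[S:2]=O`. As drawn, from left to right, this step is a cheletropic loss of sulfur dioxide from a 3-sulfolene to a diene.

The reactant is a five-membered ring of four carbon atoms and one sulfur atom, closed in the order C1, C8, C6, C7, S2. S2 carries two oxygen atoms, each by a double bond. C1, one neighbour of S2, is a stereocentre and bears a methyl group and one hydrogen. C7, the other neighbour of S2, is a methylene carbon. C8 and C6 are joined by the one carbon-carbon double bond of the ring. C8 bears one hydrogen, and C6 bears a dioxolane ring, attached through the acetal carbon that lies between the two oxygens of that ring. The dioxolane ring appears unchanged on the right of the arrow.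

Now read across the arrow. Two bonds break, C1-S2 and C7-S2, and these are the two bonds that hold the sulfur in the ring. S2 leaves with its two oxygen atoms as sulfur dioxide. No bond forms between atoms that were apart, as C1, C8, C6 and C7 are already joined in a row. Three bonds of that row change instead. C8-C6 drops to a single bond, C1-C8 rises to a double bond, and C6-C7 rises to a double bond.

The product is an open-chain diene, and its new double bond C1-C8 is drawn trans. C1 now bears its methyl group and hydrogen with no sulfur, so the stereocentre is gone, and C7 is a terminal methylene.

Counted from the reactant at its lowest located minimum; in this class one molecule passes through the saddle point; all at B3LYP-D3(BJ)/def2-SVP, geometries and harmonic frequencies too, as an ideal gas at 298.15 K and 1 atm. A Gibbs free energy of activation adds to the electronic barrier the changes in zero-point energy, thermal enthalpy and, times minus the temperature, entropy. A correction of -2.5 kcal/mol leads from 17.0 kcal/mol in electronic energy to 14.5 kcal/mol in free energy. The entropy term alone comes to -0.9 kcal/mol: a single molecule keeps its translation and nearly all its rotation on the way to the saddle point. In the 488 reactions counted for this class the median correction is -2.6 kcal/mol, four in five from -3.3 kcal/mol to -1.8 kcal/mol; here it lies inside that range. What to try on a further reaction of the class: take off 2.6 kcal/mol, allow a margin of 0.8 kcal/mol; at least four cases in five stayed inside that. Here: 14.4 kcal/mol with the median correction, 14.5 kcal/mol by the calculation: 0.1 kcal/mol apart, inside the margin.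

How often such an estimate holds was counted on some computed cases of the class; for further cases it may hold less often.

This step's electronic barrier is better taken from ωB97M-V/def2-TZVP, which on the same geometries gives 31.2 kcal/mol.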